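Question: what is the barrier for the addition of `COC(=O)[N+:2](=[O:1])[O-:4]` to `[CH:5]#[C:6]C(C)=O`, and how does its value depend on the kind of energy and the level of theory quoted?

N2 carries the methoxycarbonyl group and the two oxygens O1 and O4; it bears the formal positive charge and O4 the formal negative one. C5 is the alkyne end with a hydrogen, and C6 carries the acetyl group. O1-C5 and O4-C6 form, which closes a five-membered ring of N2, O1, C5, C6 and O4. C5-C6 goes from a triple to a double bond, and O1-N2 drops to a single bond.

The forecaster reasoned that a nitro group should be a reluctant partner. It reasoned that tying both oxygens into new bonds would destroy the delocalized pi system of the group. The forecaster expected the acetyl group to lower the barrier somewhat by making the triple bond electron-poor. The forecaster judged the two new carbon-oxygen bonds to be a strong gain, and it expected the lost delocalization and the lone-pair repulsions around a nitrogen flanked by two oxygens to erode that gain.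

How high is the saddle point? One convention comes first: unless something else is named, an energy here is an electronic energy at ωB97M-V/def2-TZVP on geometries from B3LYP-D3(BJ)/def2-SVP in the gas phase, and a barrier is counted from the separated molecules. The calculation gives a 23.3 kcal/mol barrier in electronic energy above the separated molecules at ωB97M-V/def2-TZVP//B3LYP-D3(BJ)/def2-SVP in the gas phase. The blind forecast of 32.0 kcal/mol for the barrier in electronic energy above the separated molecules at ωB97M-V/def2-TZVP//B3LYP-D3(BJ)/def2-SVP in the gas phase was 8.7 kcal/mol too high. For the overall step there is a reaction energy of -35.6 kcal/mol in electronic energy between the separate, relaxed molecules of the two sides at ωB97M-V/def2-TZVP//B3LYP-D3(BJ)/def2-SVP in the gas phase. The blind forecast of -14.0 kcal/mol for the reaction energy in electronic energy between the separate, relaxed molecules of the two sides at ωB97M-V/def2-TZVP//B3LYP-D3(BJ)/def2-SVP in the gas phase was 21.6 kcal/mol too high.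

The one saddle point has a value for each kind of energy. With zero-point energy included, it stands at a 24.1 kcal/mol barrier in electronic energy with zero-point energy above the separated molecules at ωB97M-V/def2-TZVP//B3LYP-D3(BJ)/def2-SVP in the gas phase. Enthalpy gives a 23.5 kcal/mol barrier in enthalpy above the separated molecules at ωB97M-V/def2-TZVP//B3LYP-D3(BJ)/def2-SVP in the gas phase. Free energy comes next, with a 37.0 kcal/mol barrier in free energy (harmonic, 1 atm) above the separated molecules at ωB97M-V/def2-TZVP//B3LYP-D3(BJ)/def2-SVP in the gas phase.

The treatment of low modes after Grimme places the entropy of each vibration between that of a harmonic oscillator and that of a free rotor, closer to the rotor the softer the vibration, and it leaves zero-point energy and enthalpy harmonic. This treatment brings a 37.6 kcal/mol barrier in free energy (low modes after Grimme, 1 atm) above the separated molecules at ωB97M-V/def2-TZVP//B3LYP-D3(BJ)/def2-SVP in the gas phase. The choice of standard state remains, and the harmonic treatment then has a 35.1 kcal/mol barrier in free energy (harmonic, 1 M) above the separated molecules at ωB97M-V/def2-TZVP//B3LYP-D3(BJ)/def2-SVP in the gas phase. The treatment of low modes after Grimme has, for that same standard state, a 35.7 kcal/mol barrier in free energy (low modes after Grimme, 1 M) above the separated molecules at ωB97M-V/def2-TZVP//B3LYP-D3(BJ)/def2-SVP in the gas phase.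

The level of theory is the remaining question. Keeping the structures of the saddle point and of the minima on both sides as B3LYP-D3(BJ)/def2-SVP gave them, the barrier in electronic energy above the separated molecules in the gas phase is 17.1 kcal/mol at B3LYP-D3(BJ)/def2-SVP, 22.5 kcal/mol at M06-2X/6-311+G(d,p), 19.1 kcal/mol at M06-2X/6-31G(d), 16.4 kcal/mol at PBE0-D3(BJ)/def2-SVP and 23.3 kcal/mol at ωB97M-V/def2-TZVP. Measured against the level of the geometries, in electronic energy in the gas phase, the change from B3LYP-D3(BJ)/def2-SVP to PBE0-D3(BJ)/def2-SVP//B3LYP-D3(BJ)/def2-SVP moves the barrier, counted from the separated molecules, by 0.7 kcal/mol, which counts as about the same. In electronic energy in the gas phase, the change from B3LYP-D3(BJ)/def2-SVP to M06-2X/6-31G(d)//B3LYP-D3(BJ)/def2-SVP raises the barrier, counted from the separated molecules, by 2.0 kcal/mol. In electronic energy in the gas phase, the change from B3LYP-D3(BJ)/def2-SVP to M06-2X/6-311+G(d,p)//B3LYP-D3(BJ)/def2-SVP raises the barrier, counted from the separated molecules, by 5.5 kcal/mol.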